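`C[C:8]1(C)[CH:6]=[CH:2][CH:4]=[C:7](c2cccnc2)[S:5]1`

The ring as drawn holds six atoms: the sulfur S5 and five carbons. S5 is bonded to C7 and to C8. C8 is saturated and carries two methyl groups, and its remaining ring bond goes to C6. C7 carries a pyridine ring. Between C7 and C8 run C4, C2 and C6, with C4-C7 and C6-C2 drawn as double bonds.

The whole step, with the reacting atoms labelled, is `C[C:8]1(C)[CH:6]=[CH:2][CH:4]=[C:7](c2cccnc2)[S:5]1>>C[C:8](C)=[CH:6]/[CH:2]=[CH:4]\[C:7](c1cccnc1)=[S:5]`.

The step drawn here, read from left to right, is a six-electron ring opening of a 2H-thiopyran, in which the bond from sulfur to the saturated ring carbon breaks, to an open-chain thiocarbonyl compound with a cis middle double bond.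

Which bonds must change between the two sides? S5-C8 breaks. S5-C7 rises to a double bond, C8-C6 rises to a double bond and C2-C4 rises to a double bond. C6-C2 drops to a single bond and C4-C7 drops to a single bond. The two methyl groups then stand on a double-bond carbon, and the pyridine ring stands on the thiocarbonyl carbon.

The saddle point and the minima on both sides were optimised at B3LYP-D3(BJ)/def2-SVP in the gas phase, and every other level here is a single point on those geometries. How high is the barrier at each level? What reaction energy goes with each? How far does each single point stand from the geometry's own level?

What follows is electronic energy at B3LYP-D3(BJ)/def2-SVP in the gas phase wherever nothing else is named, with each barrier counted from the reactant at its lowest located minimum. The climb from the ring to the saddle point comes out as a barrier of 24.5 kcal/mol in electronic energy above the reactant at its lowest located minimum at B3LYP-D3(BJ)/def2-SVP in the gas phase. The first of the single-point levels yields a barrier of 23.3 kcal/mol in electronic energy above the reactant at its lowest located minimum at B3LYP/6-31G(d)//B3LYP-D3(BJ)/def2-SVP in the gas phase. The next level changes functional and basis set and yields a barrier of 29.7 kcal/mol in electronic energy above the reactant at its lowest located minimum at ωB97X-D/6-311+G(d,p)//B3LYP-D3(BJ)/def2-SVP in the gas phase. The third keeps that functional, takes another basis set and yields a barrier of 30.9 kcal/mol in electronic energy above the reactant at its lowest located minimum at ωB97X-D/def2-TZVP//B3LYP-D3(BJ)/def2-SVP in the gas phase.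

Now the far end of the path, the open chain. The whole ring opening comes with a reaction energy of 13.5 kcal/mol in electronic energy between the reactant and the product, each at its lowest located minimum at B3LYP-D3(BJ)/def2-SVP in the gas phase. In the same order of levels, the single points begin with a reaction energy of 8.3 kcal/mol in electronic energy between the reactant and the product, each at its lowest located minimum at B3LYP/6-31G(d)//B3LYP-D3(BJ)/def2-SVP in the gas phase. Next stands a reaction energy of 16.8 kcal/mol in electronic energy between the reactant and the product, each at its lowest located minimum at ωB97X-D/6-311+G(d,p)//B3LYP-D3(BJ)/def2-SVP in the gas phase. The third single point gives a reaction energy of 17.5 kcal/mol in electronic energy between the reactant and the product, each at its lowest located minimum at ωB97X-D/def2-TZVP//B3LYP-D3(BJ)/def2-SVP in the gas phase.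

That leaves the distance of each single point from the geometry's own level, for the saddle point. In the same order, going from B3LYP-D3(BJ)/def2-SVP to B3LYP/6-31G(d)//B3LYP-D3(BJ)/def2-SVP, in electronic energy in the gas phase, lowers the barrier, counted from the reactant at its lowest located minimum, by 1.2 kcal/mol. For the second single-point level, going from B3LYP-D3(BJ)/def2-SVP to ωB97X-D/6-311+G(d,p)//B3LYP-D3(BJ)/def2-SVP, in electronic energy in the gas phase, raises the barrier, counted from the reactant at its lowest located minimum, by 5.2 kcal/mol. And for the third, going from B3LYP-D3(BJ)/def2-SVP to ωB97X-D/def2-TZVP//B3LYP-D3(BJ)/def2-SVP, in electronic energy in the gas phase, raises the barrier, counted from the reactant at its lowest located minimum, by 6.4 kcal/mol.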